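Let us put the step on the board: `C[NH:5][CH2:4][C:6](N)(N)[N:1](C)N>>C[NH:5][C:6](N)(N)[CH2:4][N:1](C)N`. The forecaster pictured a concerted exchange of two nitrogen groups across the carbon-carbon bond between C4 and C6. Now we read the drawn structures slowly. On the left, C4 is a methylene carbon that carries N5, and N5 bears a methyl group. Its neighbour C6 carries two amino groups and N1, and N1 bears a methyl group and an amino group. On the right, N5 sits on C6 and N1 sits on C4. C6-N5 forms and C4-N1 forms, while C6-N1 breaks and C4-N5 breaks. The reacting atoms C4, C6, N1 and N5 make up a ring of four atoms in the transition state.

The forecaster reasoned that the step would neither gain nor lose total bonding. The profile should then be nearly symmetric, with a central transition state and two forming bonds of similar length. The forecaster argued that a double migration over a saturated carbon-carbon bond would be costly. Both carbons would have to pass through a partly pentacoordinate geometry, and the bridging nitrogens would have to use their lone pairs and their old bonds at once. The two amino groups on C6 should help somewhat by donating into C6 as N1 departs. That donation would ease the departure of N1 and would favour the arrival of N5. The forecaster concluded that this help should take a slight amount off an otherwise costly barrier. The forecaster reasoned that the bridging geometry would keep the two forming bonds close to each other. The forming bond to C6 should be a little longer since donation from its amino groups would let C6 stay further from N5.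

Now we turn to the calculation, taking the height of the climb before anything else. Unless something else is named, an energy here is an electronic energy at B3LYP-D3(BJ)/def2-SVP in the gas phase, and a barrier is counted from the minimum at the reactant end of the path. For this exchange of nitrogens the calculation gives a barrier in electronic energy above the minimum at the reactant end of the path at B3LYP-D3(BJ)/def2-SVP in the gas phase that comes to 77.6 kcal/mol. The blind forecast of 42.0 kcal/mol for the barrier in electronic energy above the minimum at the reactant end of the path at B3LYP-D3(BJ)/def2-SVP in the gas phase came out 35.6 kcal/mol too low.

We sketch the saddle point next, beginning with the forming pair. The optimised structure has C6-N5 at 2.32 Å at the transition state. The forecast of 2.12 Å for C6-N5 came out 0.20 Å too short. Beside it on the board we write C4-N1 at 2.03 Å. The forecast of 2.05 Å for C4-N1 came out 0.02 Å too long, which counts as a hit.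

The breaking pair begins at C6-N1 at 1.51 Å at the reactant end of the path and C4-N5 at 1.45 Å. From there we come to C6-N1 at 2.47 Å at the transition state and C4-N5 at 1.97 Å. The motion across the ring deserves a look too. The saddle point has a single imaginary frequency of 681i cm-1. Of the stretching of the four forming and breaking bonds in the imaginary mode, C4-N1 makes up 52%, and of the stretching of the four forming and breaking bonds in the imaginary mode, C4-N5 makes up 46%.

Now the electrons. By bond order is meant the Wiberg bond order in the IAO basis, by charge the IAO charge. For the forming pair we note a bond order of 0.18 for C6-N5 at the transition state and a bond order of 0.41 for C4-N1. The breaking pair carries a bond order of 0.03 for C6-N1 and a bond order of 0.43 for C4-N5. We take the bonds that share C6 next. C6-N1 has covered 98% of the way to its product bond order, and C6-N5 has covered 16% of the way to its product bond order. The bonds that share C4 come after them. C4-N5 has covered 59% of the way to its product bond order, and C4-N1 has covered 40% of the way to its product bond order. On average the four forming and breaking bonds stand at 53% of their change in bond order. On where the saddle sits along the path, the blind forecast that the transition state would be central holds: the transition state is central. B3LYP-D3(BJ)/def2-SVP puts this step's barrier too low: on the same geometries ωB97M-V/def2-TZVP gives 85.5 kcal/mol.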